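Let us put the two molecules on the board, `C[C:9]#[N+:8][CH2-:4]` and `C/[CH:5]=[CH:2]\C(F)(F)F`. In the ylide, C9 carries a methyl group and is bonded to N8, and N8 is bonded to the methylene end C4. N8 bears the formal plus charge and C4 the formal minus charge. In the alkene, C5 carries a methyl group and C2 carries the trifluoromethyl group, and these two groups stand cis across the double bond C2-C5.

Four atoms take part in the new bonds: C4 and C9 from the ylide, C2 and C5 from the alkene. We can join them in two ways. Path 2 is `C[C:9]#[N+:8][CH2-:4].C/[CH:5]=[CH:2]\C(F)(F)F>>C[C:9]1=[N:8][CH2:4][C@H:5](C)[C@@H:2]1C(F)(F)F`: C9-C2 forms and C4-C5 forms. The trifluoromethyl group then sits on the ring carbon next to C9. Path 1 is `C[C:9]#[N+:8][CH2-:4].C/[CH:5]=[CH:2]\C(F)(F)F>>C[C:9]1=[N:8][CH2:4][C@H:2](C(F)(F)F)[C@@H:5]1C`: C9-C5 forms and C4-C2 forms. There the trifluoromethyl group sits on the ring carbon next to C4, and the methyl group from the alkene sits on the ring carbon next to C9. On both paths C2-C5 drops to a single bond, and N8-C9 drops from a triple to a double bond. Either product is a five-membered ring with one nitrogen in it.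

We have a blind forecast, made from these drawings alone. The forecaster reasoned that the ylide would be a strong nucleophile with its largest coefficient on C4. It reasoned that the trifluoromethyl group would make the alkene electron-poor. The forecaster thought that C5 would be the electrophilic carbon of that alkene. The forecaster expected that C4 would pair with C5 on path 2, and that C9 would then close onto C2. The forecaster judged that path 1 would be the mismatched pairing. It argued that path 2 would bring the trifluoromethyl group near the methyl on C9, but that the C9 to C2 bond would form late enough to soften that penalty. The forecaster expected that path 2 would have the lower barrier.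

The level is ωB97M-V/def2-TZVP//B3LYP-D3(BJ)/def2-SVP in the gas phase, the energies are given in electronic energy and a barrier is counted from the separated molecules, unless something else is named. On the two barriers, the blind forecast that path 2 would have the lower barrier does not hold: the barrier in electronic energy above the separated molecules at ωB97M-V/def2-TZVP//B3LYP-D3(BJ)/def2-SVP in the gas phase on path 2, 2.3 kcal/mol, and that on path 1, 2.1 kcal/mol, are about the same. As computed, the barrier in electronic energy above the separated molecules at ωB97M-V/def2-TZVP//B3LYP-D3(BJ)/def2-SVP in the gas phase of path 1 and that of path 2 lie 0.2 kcal/mol apart, which counts as about the same. Path 1 and path 2 lie too close to name a winner.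

What do the two saddle points look like? For them, the charges are IAO charges and the bond orders are of Wiberg's kind, in the IAO basis, at B3LYP-D3(BJ)/def2-SVP. Walking path 2 to its saddle point, we see that C9-C2 has made 19% of its change in bond order at the transition state of path 2, while C4-C5 has made 23% of its change in bond order. At the transition state of path 2, C4-C5 and C9-C2 are about equally far along. Walking path 1 the same way, we see that C9-C5 has made 24% of its change in bond order at the transition state of path 1, while C4-C2 has made 19% of its change in bond order. The transition state is early in both paths.

Now the charges at those saddle points, atom by atom. We start at the methyl-bearing end of the ylide, where the charge on C9 at the transition state of path 2, 0.07 e, and that at the transition state of path 1, 0.05 e, are about the same. The methylene end comes next: we read C4 with a charge of -0.27 e at the transition state of path 2 and C4 with a charge of -0.25 e at the transition state of path 1. On the alkene side of path 2 we read C2 with a charge of -0.24 e at the transition state of path 2 and C5 with a charge of -0.13 e. On path 1 the same two carbons show C5 with a charge of -0.10 e at the transition state of path 1 and C2 with a charge of -0.27 e.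

In the calculation, at the product end, the reaction energy in electronic energy between the separate, relaxed molecules of the two sides at ωB97M-V/def2-TZVP//B3LYP-D3(BJ)/def2-SVP in the gas phase on path 2, -79.2 kcal/mol, and that on path 1, -80.0 kcal/mol, are about the same. For the barriers computed at the geometry step, the barrier in electronic energy above the separated molecules at B3LYP-D3(BJ)/def2-SVP in the gas phase on path 2, -1.6 kcal/mol, and that on path 1, -1.4 kcal/mol, are about the same.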